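A: In `C[C@@H:6]1[C:4](=[O:5])[CH2:2][CH:9]=[C:8]1c1ccc(Br)cc1` a methyl group sits on C6, right next to the carbonyl carbon C4, and a bromophenyl group sits on C8. C2, on the other side of C4, is a methylene, and C8 is double-bonded to C9. The ring has five atoms.

B: Which bonds have to change?

A: C6-C4 and C2-C4 break, and carbon monoxide leaves. C6-C8 rises to a double bond, C9-C2 rises to a double bond, C4-O5 rises to a triple bond, and C8-C9 drops to a single bond.

B: Where is the fork, if both paths change the same bonds?

A: It lies in the geometry of the new alkene. The reactant of the second path, `C[C@H:6]1[C:4](=[O:5])[CH2:2][CH:9]=[C:8]1c1ccc(Br)cc1`, is drawn as the mirror image at C6, but either enantiomer can take either path. The Z-alkene path runs as `C[C@@H:6]1[C:4](=[O:5])[CH2:2][CH:9]=[C:8]1c1ccc(Br)cc1>>C/[CH:6]=[C:8](\c1ccc(Br)cc1)[CH:9]=[CH2:2].[C-:4]#[O+:5]`, and the E-alkene path runs as `C[C@H:6]1[C:4](=[O:5])[CH2:2][CH:9]=[C:8]1c1ccc(Br)cc1>>C/[CH:6]=[C:8](/c1ccc(Br)cc1)[CH:9]=[CH2:2].[C-:4]#[O+:5]`.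

B: What would one expect from the structures alone?

A: The forecaster reasoned that C2 and C6 would rotate as they rehybridize. It reasoned that the sense of rotation at C6 would fix the geometry of the new double bond. The forecaster reasoned that a methyl turning inward toward C2 would brush the hydrogens on C2 and the leaving carbonyl carbon. It reasoned that this inward turn would give the E-alkene. The forecaster thought that a methyl turning outward would end up beside the aryl group and give the Z-alkene. It argued that the aryl group could twist to ease that contact. It thought that the inward side would offer no such relief. The forecaster expected that the Z-alkene path would have the lower barrier, and it guessed at the size of the gap. Unless something else is named, an energy here is an electronic energy at ωB97M-V/def2-TZVP on geometries from B3LYP-D3(BJ)/def2-SVP in the gas phase, and a barrier is counted from the reactant at its lowest located minimum. On the two barriers, the blind forecast that the Z-alkene path would have the lower barrier holds: the barrier in electronic energy above the reactant at its lowest located minimum at ωB97M-V/def2-TZVP//B3LYP-D3(BJ)/def2-SVP in the gas phase on the E-alkene path, 59.5 kcal/mol, is higher than that on the Z-alkene path, 55.6 kcal/mol. The blind forecast of 2.5 kcal/mol for the gap by which the Z-alkene path would lie below the other, both barriers taken in electronic energy above the reactant at its lowest located minimum at ωB97M-V/def2-TZVP//B3LYP-D3(BJ)/def2-SVP in the gas phase, came out 1.4 kcal/mol too small, which counts as a hit.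

B: What do the two transition states look like?

A: Take the Z-alkene path. The optimised structure has lengths of 2.10 Å for C6-C4 and 2.13 Å for C2-C4 at the Z-alkene transition state. Bond orders are Wiberg bond orders in the IAO basis, at B3LYP-D3(BJ)/def2-SVP. On average the two breaking bonds stand at 58% of their change in bond order at the Z-alkene transition state, and at the Z-alkene transition state, C2-C4 and C6-C4 are about equally far along.

B: And the E-alkene path?

A: There the saddle point shows lengths of 2.02 Å for C6-C4 and 2.26 Å for C2-C4 at the E-alkene transition state. On average the two breaking bonds stand at 59% of their change in bond order. Setting the paths side by side, the synchronicity at the E-alkene transition state, 0.89, is smaller than that at the Z-alkene transition state, 0.98.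

B: Where along the path do the saddle points stand?

A: The transition state is central in both paths.

B: What is the verdict between the paths?

A: The Z-alkene path is favoured over the E-alkene path, of the paths computed, and the barrier in electronic energy above the reactant at its lowest located minimum at ωB97M-V/def2-TZVP//B3LYP-D3(BJ)/def2-SVP in the gas phase of the Z-alkene path lies 3.9 kcal/mol below that of the E-alkene path. With the geometry's own level in the calculation, the barrier in electronic energy above the reactant at its lowest located minimum at B3LYP-D3(BJ)/def2-SVP in the gas phase on the E-alkene path, 56.9 kcal/mol, is higher than that on the Z-alkene path, 53.6 kcal/mol.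

B: And the products?

A: For the products, the reaction energy in electronic energy between the separate, relaxed molecules of the two sides at ωB97M-V/def2-TZVP//B3LYP-D3(BJ)/def2-SVP in the gas phase on the Z-alkene path, 25.1 kcal/mol, is lower than that on the E-alkene path, 26.5 kcal/mol.

B: Bond by bond, how do the lengths compare across the two transition states?

A: C6-C4 at the E-alkene transition state, 2.02 Å, is shorter than that bond at the Z-alkene transition state, 2.10 Å, and C2-C4 at the Z-alkene transition state, 2.13 Å, is shorter than that bond at the E-alkene transition state, 2.26 Å.

B: Does the C2-C4 distance at the transition state go along with the barrier?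

A: In this pair the lower barrier in electronic energy above the reactant at its lowest located minimum at ωB97M-V/def2-TZVP//B3LYP-D3(BJ)/def2-SVP in the gas phase goes with the shorter C2-C4 distance at the transition state.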